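I start with the ring of reacting atoms at the saddle point of `COC/[CH:7]=[CH:8]/[CH:3]=[CH:5]/C.FC(F)C[CH:4]=[O:6]>>COC[C@@H:7]1[CH:8]=[CH:3][C@H:5](C)[C@H:4](CC(F)F)[O:6]1`: six atoms, with C7, C8, C3 and C5 from `C/C=C/C=C/COC`, and C4 and O6 from `O=CCC(F)F`. The step drawn here, read from left to right, is a hetero-Diels-Alder reaction of a diene with a heterodienophile.

Now I read the structures, atom by atom. C5 carries the methyl group. C7 carries the methoxymethyl group. C4 carries the difluoroethyl chain. Two bonds form: C5-C4 and C7-O6. C4-O6 drops to a single bond. C5-C3 and C8-C7 each drop to a single bond. C3-C8 rises to a double bond. The product `COC[C@@H]1C=C[C@H](C)[C@H](CC(F)F)O1` is a six-membered ring holding one oxygen atom.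

I fix the structures next. The endo saddle point and the minima on both sides were optimised at B3LYP-D3(BJ)/def2-SVP, and every energy here rests on that set of structures.

Three things stay open. How high is the barrier? What is the reaction energy? How far do these numbers differ from level to level?

I take the geometry's own level as my starting line. For the energies, unless something else is named, an energy here is an electronic energy at B3LYP-D3(BJ)/def2-SVP in the gas phase and a barrier is counted from the separated molecules. This step has a barrier that comes to 14.1 kcal/mol in electronic energy above the separated molecules at B3LYP-D3(BJ)/def2-SVP in the gas phase. Between its two ends the calculation finds a reaction energy that comes to -28.2 kcal/mol in electronic energy between the separate, relaxed molecules of the two sides at B3LYP-D3(BJ)/def2-SVP in the gas phase.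

I stay with one functional and swap the basis set. The next level is a single point on those structures. That single point returns a barrier that comes to 13.7 kcal/mol in electronic energy above the separated molecules at B3LYP-D3(BJ)/6-31G(d)//B3LYP-D3(BJ)/def2-SVP in the gas phase. For the two ends it returns a reaction energy that comes to -28.0 kcal/mol in electronic energy between the separate, relaxed molecules of the two sides at B3LYP-D3(BJ)/6-31G(d)//B3LYP-D3(BJ)/def2-SVP in the gas phase. What is the shift in the barrier? Set against B3LYP-D3(BJ)/def2-SVP, B3LYP-D3(BJ)/6-31G(d)//B3LYP-D3(BJ)/def2-SVP moves the barrier, counted from the separated molecules, by 0.4 kcal/mol: the two values count as about the same; both barriers are in electronic energy in the gas phase.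

Now I return to the basis set of the geometry's level and swap the functional. The last level is again a single point on those structures. Here the step has a barrier that comes to 17.5 kcal/mol in electronic energy above the separated molecules at ωB97X-D/def2-SVP//B3LYP-D3(BJ)/def2-SVP in the gas phase. Its two ends are separated by a reaction energy that comes to -34.2 kcal/mol in electronic energy between the separate, relaxed molecules of the two sides at ωB97X-D/def2-SVP//B3LYP-D3(BJ)/def2-SVP in the gas phase. What is the shift this time? Set against B3LYP-D3(BJ)/def2-SVP, ωB97X-D/def2-SVP//B3LYP-D3(BJ)/def2-SVP raises the barrier, counted from the separated molecules, by 3.4 kcal/mol; both barriers are in electronic energy in the gas phase.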